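A: The forecaster saw the structures, the bonds that change, the level, the medium and what was asked. It saw no number of the calculation. The step in front of it was `COC[S@:1](=O)[O:8][CH2:5][CH:2]=[CH2:3]>>COC[S@@:1](=O)([CH2:3][CH:2]=[CH2:5])=[O:8]`.

B: Read it for me from the left.

A: The step drawn here, read from left to right, is a [2,3] rearrangement of an allyl sulfinate to an allyl sulfone.

A: S1 carries the methoxymethyl group, a doubly bonded oxygen and O8. O8 leads through C5 into the allyl chain, and C2 and C3 make up the double bond at its other end.

B: What has to happen?

A: C3-S1 forms and C5-O8 breaks. C3-C2 drops to a single bond, C2-C5 rises to a double bond, and O8-S1 gains double-bond character. At the transition state the reacting atoms S1, O8, C5, C2 and C3 make a ring of five atoms.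

B: What did the forecaster make of that?

A: The forecaster reasoned that the sulfone should be far more stable than the sulfinate ester. It argued that the new carbon-sulfur bond and the strong sulfur-oxygen double bond would outweigh the lost carbon-oxygen bond.

B: And the look of the transition state?

A: A strongly exothermic step should have a transition state resembling the reactant, so the forecaster expected an early one.

B: The two changing lengths?

A: The forecaster pictured sulfur as a large, soft nucleophile that could bond at long range. It expected C3-S1 to be still long at the saddle point. It expected C5-O8 to have loosened just enough to let the double bond shift.

B: And the height of the barrier?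

A: The sulfur lone pair and the driving force should keep the barrier from being higher. The partial breaking of a good carbon-oxygen bond and the reorganising allyl system should keep it from being lower.

B: Now the calculation. How high is the climb?

A: What follows is electronic energy at B3LYP-D3(BJ)/def2-TZVP on geometries from B3LYP-D3(BJ)/def2-SVP in the gas phase wherever nothing else is named, with each barrier counted from the reactant at its lowest located minimum. On the geometries optimised at B3LYP-D3(BJ)/def2-SVP, the saddle point's and those of the minima on both sides, the barrier in electronic energy above the reactant at its lowest located minimum in the gas phase comes to 33.7 kcal/mol at B3LYP-D3(BJ)/def2-SVP, 35.6 kcal/mol at M06-2X/def2-TZVP, 28.0 kcal/mol at PBE0-D3(BJ)/def2-TZVP, 33.2 kcal/mol at ωB97X-D/def2-TZVP and 26.2 kcal/mol at B3LYP-D3(BJ)/def2-TZVP. The blind forecast of 27.0 kcal/mol for the barrier in electronic energy above the reactant at its lowest located minimum at B3LYP-D3(BJ)/def2-TZVP//B3LYP-D3(BJ)/def2-SVP in the gas phase lies 0.8 kcal/mol over the calculated value and counts as a hit.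

B: And the step as a whole?

A: The two sides come out with a reaction energy of -12.8 kcal/mol in electronic energy between the separate, relaxed molecules of the two sides at B3LYP-D3(BJ)/def2-TZVP//B3LYP-D3(BJ)/def2-SVP in the gas phase.

B: Take the breaking bond at the saddle point.

A: The reactant has C5-O8 measuring 1.43 Å at the reactant end of the path, and the saddle point has C5-O8 measuring 2.07 Å at the transition state. The forecast of 2.05 Å for C5-O8 is 0.02 Å shorter than the calculated value and counts as a hit.

B: The forming bond?

A: The optimised structure has C3-S1 measuring 2.54 Å. The forecast of 2.50 Å for C3-S1 is 0.04 Å shorter than the calculated value and counts as a hit. The finished sulfone carries C3-S1 measuring 1.83 Å at the product end of the path.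

B: How far have the bonds come?

A: By bond order is meant the Wiberg bond order in the IAO basis, by charge the IAO charge, at B3LYP-D3(BJ)/def2-SVP. The saddle point has a bond order of 0.22 for C3-S1 at the transition state and a bond order of 0.35 for C5-O8. The same structure has a bond order of 1.43 for C2-C5, a bond order of 1.50 for C3-C2 and a bond order of 1.01 for O8-S1.

B: What about the charges on sulfur and on the oxygen it keeps?

A: On sulfur the calculation has S1 with a charge of 1.18 e at the reactant end of the path and S1 with a charge of 1.38 e at the transition state. On the oxygen it has O8 with a charge of -0.58 e at the reactant end of the path and O8 with a charge of -0.76 e at the transition state.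

B: What does each bond's progress come to?

A: C3-S1 has covered 30% of the way to its product bond order. C5-O8 has covered 63% of the way to its product bond order. C5-O8 is further along than C3-S1 at the transition state.

B: Does the path pause anywhere?

A: The path has a single stage.

B: Then where does the saddle point stand overall?

A: On average the two forming and breaking bonds stand at 46% of their change in bond order at the transition state. The blind forecast that the transition state would be early does not hold: the saddle point is central.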